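`C[C:6](C/[C:9](N)=[CH:5]/N)=[O:1]`

A: Two bonds have to be made: C6-C9 forms and C5-O1 forms. No bond is lost outright. C9-C5 drops to a single bond, and C6-O1 drops to a single bond as well.

B: Show me the structures.

A: The reactant is `C[C:6](C/[C:9](N)=[CH:5]/N)=[O:1]`. C6 is the ketone carbon and carries a methyl group; one methylene group links it to C9. C9 bears an amino group and is doubly bonded to C5, which bears the other amino group. The product is `C[C@:6]12C[C@@:9]1(N)[C@H:5](N)[O:1]2`.

B: In the product, then, C6, the methylene carbon and C9 make a three-membered ring, while C6, C9, C5 and O1 make a four-membered ring containing the oxygen. The two rings share one edge. What about the saddle point?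

A: There the reacting atoms form a ring of four atoms. The saddle point and the minima on both sides of it were optimised at B3LYP-D3(BJ)/def2-SVP in the gas phase; every other level enters as a single point on those structures.

B: Then my questions are these. How high is the barrier at the level of the geometries? What do the other levels give for it? And by how much does each shift the number?

A: A convention comes before any number: unless something else is named, an energy here is an electronic energy at B3LYP-D3(BJ)/def2-SVP in the gas phase, and a barrier is counted from the minimum at the reactant end of the path.

B: Good. The barriers, then.

A: For this ring closure, keeping the structures of the saddle point and of the minima on both sides as B3LYP-D3(BJ)/def2-SVP gave them, the barrier in electronic energy above the minimum at the reactant end of the path in the gas phase is 56.0 kcal/mol at B3LYP-D3(BJ)/def2-SVP, 56.4 kcal/mol at B3LYP/def2-SVP, 55.1 kcal/mol at M06-2X/def2-TZVP and 54.3 kcal/mol at ωB97M-V/def2-TZVP.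

B: And the reaction energies, in the same order of levels?

A: Between the two minima the computed result is a reaction energy in electronic energy between the minima at the two ends of the path at B3LYP-D3(BJ)/def2-SVP in the gas phase that comes to 33.9 kcal/mol. Leaving the dispersion term aside yields a reaction energy in electronic energy between the minima at the two ends of the path at B3LYP/def2-SVP//B3LYP-D3(BJ)/def2-SVP in the gas phase that comes to 33.6 kcal/mol. Next comes a reaction energy in electronic energy between the minima at the two ends of the path at M06-2X/def2-TZVP//B3LYP-D3(BJ)/def2-SVP in the gas phase that comes to 29.3 kcal/mol. The final single point has a reaction energy in electronic energy between the minima at the two ends of the path at ωB97M-V/def2-TZVP//B3LYP-D3(BJ)/def2-SVP in the gas phase that comes to 29.6 kcal/mol.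

B: Now the shifts of the barrier. What does the dispersion term do?

A: For this saddle point, at B3LYP-D3(BJ)/def2-SVP, in electronic energy, the D3(BJ) dispersion term moves the barrier, counted from the minimum at the reactant end of the path, by 0.4 kcal/mol, which counts as about the same.

B: And the two remaining levels?

A: As for the one, going from B3LYP-D3(BJ)/def2-SVP to M06-2X/def2-TZVP//B3LYP-D3(BJ)/def2-SVP, in electronic energy in the gas phase, moves the barrier, counted from the minimum at the reactant end of the path, by 0.8 kcal/mol, which counts as about the same. As for the other, going from B3LYP-D3(BJ)/def2-SVP to ωB97M-V/def2-TZVP//B3LYP-D3(BJ)/def2-SVP, in electronic energy in the gas phase, lowers the barrier, counted from the minimum at the reactant end of the path, by 1.6 kcal/mol.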